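The bonds to be made, between the labelled atoms of `Fc1cc(F)cc([C:3]#[N+:4][S-:6])c1.FC(F)(F)[C:9]#[CH:5]>>Fc1cc(F)cc(-[c:3]2[n:4][s:6][c:9](C(F)(F)F)[cH:5]2)c1`, are C3-C5 and S6-C9, and no bond breaks. The step drawn here, read from left to right, is a 1,3-dipolar cycloaddition of a nitrile sulfide to an alkyne.

Two molecules stand on the left. The nitrile sulfide is a chain of three atoms, C3, N4 and S6, with a triple bond between C3 and N4, a positive formal charge on N4 and a negative formal charge on S6. Its carbon, C3, bears a phenyl ring that carries a fluorine atom at each of its two meta positions. The alkyne has its triple bond between C5 and C9; C5 is the terminal carbon and bears one hydrogen atom, and C9 bears the trifluoromethyl group.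

The right side holds one molecule, an isothiazole. The nitrile sulfide supplies three of its ring atoms and the alkyne the other two, and the five-membered ring runs C3, N4, S6, C9, C5 and back to C3. The two ends of the chain, C3 and S6, are the atoms that take up the new bonds. C3-N4 and C5-C9 are triple on the left and ring bonds on the right, and the product shows no formal charge on N4 or S6. As drawn, S6-C9 places the trifluoromethyl group on the ring carbon next to sulfur, and C3-C5 places the ring carbon with the hydrogen atom next to the carbon with the fluorinated phenyl ring.

Only the level of the energy changes: the geometries are those of B3LYP-D3(BJ)/def2-SVP; reaction energies are differences between the separate, relaxed molecules of the two sides; the comparison is of electronic energies in the gas phase. This step's reaction energy is -85.8 kcal/mol at B3LYP-D3(BJ)/def2-SVP and -82.9 kcal/mol at B3LYP-D3(BJ)/def2-TZVP, a shift of +2.9 kcal/mol. For this class (396 counted steps), the median shift is +3.0 kcal/mol and eight of ten fall between +1.8 kcal/mol and +4.3 kcal/mol; among those counted, this step lies inside that span. With a further step of this class in hand, the class's rule gives its reaction energy at B3LYP-D3(BJ)/def2-TZVP as the one at B3LYP-D3(BJ)/def2-SVP plus 3.0 kcal/mol, allowing 1.3 kcal/mol, as far as that span reaches from the median; what the margin covers is the shift's spread among the counted steps, not the error of either level. This step by the rule: -85.8 kcal/mol plus 3.0 kcal/mol comes to -82.8 kcal/mol, where B3LYP-D3(BJ)/def2-TZVP gives -82.9 kcal/mol; the difference, 0.1 kcal/mol, is inside the margin.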